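Which frontier orbitals meet in `CCC/[C:8](C)=[S+:4]/[O-:3].OC[C:6]#[CH:1]>>CCC[C@:8]1(C)[S:4][O:3][C:6](CO)=[CH:1]1`? Here partner A is `CCC/[C:8](C)=[S+:4]/[O-:3]`, which bears O3, S4 and C8, and partner B is `[CH:1]#[C:6]CO`, which bears C1 and C6. The calculation places the HOMO of partner A at -6.3 eV at B3LYP-D3(BJ)/def2-SVP and the LUMO of partner A at -1.7 eV at B3LYP-D3(BJ)/def2-SVP. On the other molecule stand the HOMO of partner B at -7.5 eV at B3LYP-D3(BJ)/def2-SVP and the LUMO of partner B at 0.4 eV at B3LYP-D3(BJ)/def2-SVP.

Which filled orbital and which empty orbital stand closer in energy across the two molecules? The gap from the HOMO of partner B to the LUMO of partner A at B3LYP-D3(BJ)/def2-SVP, 5.8 eV, is smaller than the gap from the HOMO of partner A to the LUMO of partner B at B3LYP-D3(BJ)/def2-SVP, 6.7 eV.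

As drawn, from left to right, this step is a 1,3-dipolar cycloaddition of a sulfine (a thiocarbonyl oxide) to an alkyne. This sulfine has two forms, and this step starts from the one with the larger group on carbon across from the oxygen; its barrier and reaction energy count from that form alone.

What do the structures demand? In the drawing, C8 bears a methyl group and a propyl group and is joined to S4, which carries a formal positive charge. O3 sits on S4 and carries a formal negative charge. C1 is the alkyne carbon with a hydrogen, and C6 bears the hydroxymethyl group. Two bonds have to form, C8-C1 and O3-C6, and these close a ring of five atoms: C8, S4, O3, C6 and C1. In the product, C8-S4 drops to a single bond, the triple bond C1-C6 is drawn as a double bond, and the formal charges are gone. Do the two new bonds grow in one stage, and does one of them come on sooner?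

How close are the reacting atoms at the saddle point, where they form a ring of five atoms? The optimised structure, with a single imaginary frequency of 432i cm-1, has 2.03 Å for C8-C1 and 2.47 Å for O3-C6 at the transition state.

How far has each bond come there? By bond order is meant the Wiberg bond order in the IAO basis, by charge the IAO charge, at B3LYP-D3(BJ)/def2-SVP. The saddle point carries a bond order of 0.44 for C8-C1 at the transition state and a bond order of 0.21 for O3-C6. In terms of progress, C8-C1 stands at 44% of its change in bond order, and O3-C6 stands at 20% of its change in bond order.

What of the bonds already present in the reactants? They stand at a bond order of 1.23 for C8-S4 at the transition state, a bond order of 2.43 for C1-C6 and a bond order of 1.12 for S4-O3.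

In what sequence do the new bonds change? Along the path C8-C1 changes before O3-C6. For the path as a whole, the path runs in one stage, and the transition state is early.

Which partner gives up charge on the way to this point? Partner B has given up 0.05 e of charge at the transition state, and partner A has taken up 0.05 e of charge at the transition state.

What does it cost to bend each molecule into shape? Energies are given in electronic energy at ωB97M-V/def2-TZVP//B3LYP-D3(BJ)/def2-SVP in the gas phase and a barrier is counted from the complex of the two partners, unless something else is named. The calculation sets 20.3 kcal/mol of electronic energy to distort partner A into its transition-state shape at B3LYP-D3(BJ)/def2-SVP in the gas phase. Beside it stands 9.7 kcal/mol of electronic energy to distort partner B into its transition-state shape at B3LYP-D3(BJ)/def2-SVP in the gas phase.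

How high is the climb from the complex? The computed answer is a barrier that comes to 27.1 kcal/mol above the complex of the two partners, in electronic energy at ωB97M-V/def2-TZVP//B3LYP-D3(BJ)/def2-SVP in the gas phase.

Where does the step end, once the ring has closed? The path finishes with a reaction energy that comes to -42.3 kcal/mol between the minima at the two ends of the path, in electronic energy at ωB97M-V/def2-TZVP//B3LYP-D3(BJ)/def2-SVP in the gas phase.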